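`O=[C:9]=[CH2:5].CC(C)(C(F)(F)F)[C:8]#[CH:2]`

Start with the drawing, the one thing here that needs no trust. In the alkyne, C8 carries a quaternary carbon with two methyl groups and a trifluoromethyl group, while C2 carries a hydrogen. In the ketene, C9 bears the oxygen and C5 is a methylene end. The step as drawn is `O=[C:9]=[CH2:5].CC(C)(C(F)(F)F)[C:8]#[CH:2]>>CC(C)(C(F)(F)F)[C:8]1=[CH:2][C:9](=O)[CH2:5]1`. The step drawn here, read from left to right, is a [2+2] cycloaddition of a ketene with an alkyne to a cyclobutenone. The drawn product holds a ring of four carbon atoms. C5-C8 and C9-C2 are the new bonds, C5-C9 drops to a single bond, and C2-C8 drops from a triple to a double bond.

From these structures the forecaster reasoned that C9 would be the electrophilic site and that C2 would be the nucleophilic end. The forecaster expected C9-C2 to change before C5-C8. The substituents on C8 were thought to push closure of C5-C8 late. The forecaster argued that the trifluoromethyl group would make the alkyne a poorer nucleophile and that this would raise the barrier. The bending of the alkyne should add to that cost, and the gas phase should offer no polar stabilisation. The forecaster pictured a central transition state. The forecaster concluded that the two bonds would close in separated phases, so the path would run in two stages through one saddle.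

Each of those claims needs testing, and two conventions come with the test. Barriers are counted from the complex of the two partners; unless something else is named they are given in electronic energy, in the gas phase, at B3LYP-D3(BJ)/def2-SVP. By bond order is meant the Wiberg bond order in the IAO basis.

Look at C5-C8 and C9-C2 on the climb: how long are they, and at what energy? 25% into the stretch of the path in which the bonds change, the electronic energy at B3LYP-D3(BJ)/def2-SVP in the gas phase stands at 24.9 kcal/mol above the complex of the two partners; C5-C8 is 2.71 Å long (bond order 0.10), C9-C2 is 1.87 Å long (0.39).

Where does the transition state lie? The transition state comes at 40% of the stretch of the path in which the bonds change. How high is it? The calculation assigns it a barrier in electronic energy above the complex of the two partners at ωB97M-V/def2-TZVP//B3LYP-D3(BJ)/def2-SVP in the gas phase that comes to 33.7 kcal/mol. Beside it stands a barrier in electronic energy above the complex of the two partners at B3LYP-D3(BJ)/def2-SVP in the gas phase that comes to 27.7 kcal/mol. The blind forecast of 30.0 kcal/mol for the barrier in electronic energy above the complex of the two partners at B3LYP-D3(BJ)/def2-SVP in the gas phase was 2.3 kcal/mol too high.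

Now the position of the saddle. The blind forecast that the transition state would be central holds: the two forming bonds have made 46% of their change in bond order at the transition state, on average: by that measure (under 40% early, over 60% late) it is central; where it lies on the way, in per cent of the stretch, is another measure.

Which bond moves sooner, C9-C2 or C5-C8? The blind forecast that C9-C2 would change before C5-C8 along the path holds: along the path C9-C2 changes before C5-C8. Put in figures, C9-C2 is half changed at 31% of the stretch of the path in which the bonds change. For the other bond, C5-C8 is half changed at 56% of that stretch.

Past the saddle, what has become of C5-C8? 74% into the stretch of the path in which the bonds change, the electronic energy at B3LYP-D3(BJ)/def2-SVP in the gas phase stands at 11.6 kcal/mol above the complex of the two partners; C5-C8 is 2.10 Å long (bond order 0.73), C9-C2 is 1.52 Å long (0.94). The point at 74% of that stretch is not the path's end: its energy stands 50.0 kcal/mol above the minimum at the product end of the path. The calculation gives a -38.4 kcal/mol reaction energy in electronic energy between the minima at the two ends of the path at B3LYP-D3(BJ)/def2-SVP in the gas phase.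

How many stages does the whole path run in? The blind forecast that the path would run in two stages does not hold: the path has a single stage.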